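`C/[C:4](C1CC1)=[S+:5]\[O-:1].FC(F)(F)[C:9]#[CH:7]>>C[C@:4]1(C2CC2)[S:5][O:1][C:9](C(F)(F)F)=[CH:7]1`

`C/[C:4](C1OCCO1)=[S+:5]\[O-:1].FC(F)(F)[C:9]#[CH:7]>>C[C@@:4]1(C2OCCO2)[S:5][O:1][C:9](C(F)(F)F)=[CH:7]1`

The two reactions shown share their class: either one, taken from left to right as drawn, is a 1,3-dipolar cycloaddition of a sulfine (a thiocarbonyl oxide) to an alkyne.

One group is swapped between these two drawings: the cyclopropyl member has a cyclopropyl ring on C4, and the 1,3-dioxolan-2-yl member has a 1,3-dioxolan-2-yl ring there. The cyclopropyl ring is a three-carbon ring. The 1,3-dioxolan-2-yl ring has five members, three carbons and two oxygens, and is tied on through the carbon between its two oxygens. On the left-hand side of each reaction stand two molecules. One is the sulfine: C4 carries a methyl group and the swapped group and is double-bonded to S5, and S5, drawn with a positive charge, holds O1, drawn with a negative charge. The other is an alkyne, the same one for both members: C7 bears a hydrogen, C9 bears a trifluoromethyl group, and a triple bond joins the two. On the right-hand side stands one molecule, with a five-membered ring made of C4, S5, O1, C9 and C7 and no formal charges. Two bonds are new there: C4-C7 forms and O1-C9 forms. C4-S5 drops to a single bond, and C7-C9 goes from a triple bond to a double bond. The swapped group sits directly on C4 on both sides, and C4 is one of the atoms whose bonds change.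

At neither level is a structure relaxed again: reactants and products stand as optimised at B3LYP-D3(BJ)/def2-SVP; the reaction energies compared are electronic ones, for the gas phase; lower means more negative or less positive, and a lower member is named only where the two differ by more than 1.0 kcal/mol; one definition serves both members: right-hand side less left-hand side, taken between the separate, relaxed molecules of the two sides.

The cyclopropyl member has a reaction energy of -64.3 kcal/mol at B3LYP-D3(BJ)/def2-SVP, the 1,3-dioxolan-2-yl member one of -68.2 kcal/mol; the two differ by 3.9 kcal/mol, with the 1,3-dioxolan-2-yl member the lower.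

For the reaction energy at B3LYP-D3(BJ)/def2-TZVP the calculation returns -45.7 kcal/mol for the cyclopropyl member and -49.3 kcal/mol for the 1,3-dioxolan-2-yl member; the difference comes to 3.6 kcal/mol, and the lower value belongs to the 1,3-dioxolan-2-yl member.

The difference, the 1,3-dioxolan-2-yl member's reaction energy less the cyclopropyl member's, is what a formal exchange would cost or give: the 1,3-dioxolan-2-yl member's reaction forwards together with the cyclopropyl member's backwards.

The cyclopropyl member's reaction energy shifts by +18.6 kcal/mol between B3LYP-D3(BJ)/def2-SVP and B3LYP-D3(BJ)/def2-TZVP; the 1,3-dioxolan-2-yl member's shifts by +18.9 kcal/mol; the difference was -3.9 kcal/mol and becomes -3.6 kcal/mol: a change of 0.3 kcal/mol.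

Within the class (566 counted pairs from 461 reactions), a reaction energy shifts by 18.9 kcal/mol in the median, a difference by 0.6 kcal/mol (sizes only); eight in ten differences change by 1.3 kcal/mol at most; for the 435 pairs that can be ranked at B3LYP-D3(BJ)/def2-SVP, the ranking at B3LYP-D3(BJ)/def2-TZVP is the same in 389, reversed in none and too close to call in 46; that count includes this pair.

For one more pair from the class, no correction is applied: the difference at B3LYP-D3(BJ)/def2-SVP is taken over at B3LYP-D3(BJ)/def2-TZVP, and eight times out of ten that misses by 1.3 kcal/mol or less; of the 435 ranked pairs the ranking survives in 389; for a single reaction energy the median shift is 18.9 kcal/mol, two times the difference's 0.6 kcal/mol or more; what is measured is the change of level, not the error of either level.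

In this pair the difference changes by 0.3 kcal/mol, within the rule's 1.3 kcal/mol; the ranking is the same both times: the 1,3-dioxolan-2-yl member lies lower at B3LYP-D3(BJ)/def2-SVP and at B3LYP-D3(BJ)/def2-TZVP.

How often such an estimate holds was counted on some computed cases of the class; for further cases it may hold less often.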